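`C[S@:2](=O)[O:9][CH2:6][C:8](c1c(F)c(F)c(F)c(F)c1F)=[CH2:1]`

Reading the drawing: S2 carries a methyl group, an oxo oxygen and O9. O9 links S2 to the methylene C6, C6 sits on C8, and C8 carries the pentafluorophenyl ring and a double bond to the methylene end C1. The step as drawn: `C[S@:2](=O)[O:9][CH2:6][C:8](c1c(F)c(F)c(F)c(F)c1F)=[CH2:1]>>C[S@@:2](=O)([CH2:1][C:8](c1c(F)c(F)c(F)c(F)c1F)=[CH2:6])=[O:9]`. As drawn, from left to right, this step is a [2,3] rearrangement of an allyl sulfinate to an allyl sulfone. C1-S2 forms and C6-O9 breaks. C8-C6 rises to a double bond, C1-C8 drops to a single bond, and O9-S2 gains double-bond character. S2, O9, C6, C8 and C1 form a ring of five atoms at the transition state.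

The forecaster reasoned that a sulfone with two strong sulfur-oxygen double bonds should be much more stable than a sulfinate ester with one such bond and a weak sulfur-oxygen single bond. It assumed that the ring on C8 would stay conjugated with the alkene on both sides and would do little to the energy balance. For the barrier the forecaster thought sulfur nucleophilic enough and the cyclic transition state well organized. It reasoned that the carbon-oxygen bond would have to be substantially broken. It judged that the electron-poor ring should make C1 less nucleophilic toward sulfur. It thought the same ring should help stabilize partial negative charge on the allyl fragment. It concluded that these two effects should roughly offset.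

Time for energies. The level is ωB97M-V/def2-TZVP//B3LYP-D3(BJ)/def2-SVP in the gas phase and the energies are given in electronic energy, unless something else is named; a barrier is counted from the reactant at its lowest located minimum. For the saddle point the calculation gives a barrier in electronic energy above the reactant at its lowest located minimum at ωB97M-V/def2-TZVP//B3LYP-D3(BJ)/def2-SVP in the gas phase that comes to 38.0 kcal/mol. The blind forecast of 26.0 kcal/mol for the barrier in electronic energy above the reactant at its lowest located minimum at ωB97M-V/def2-TZVP//B3LYP-D3(BJ)/def2-SVP in the gas phase lies 12.0 kcal/mol under the calculated value.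

Now the ladder of energy kinds. The first rung has a barrier in electronic energy with zero-point energy above the reactant at its lowest located minimum at ωB97M-V/def2-TZVP//B3LYP-D3(BJ)/def2-SVP in the gas phase that comes to 37.0 kcal/mol. Next stands a barrier in enthalpy above the reactant at its lowest located minimum at ωB97M-V/def2-TZVP//B3LYP-D3(BJ)/def2-SVP in the gas phase that comes to 36.6 kcal/mol. The rung above that brings a barrier in free energy (harmonic, 1 atm) above the reactant at its lowest located minimum at ωB97M-V/def2-TZVP//B3LYP-D3(BJ)/def2-SVP in the gas phase that comes to 38.0 kcal/mol. Going from electronic energy to free energy (harmonic, 1 atm) at B3LYP-D3(BJ)/def2-SVP in the gas phase moves the barrier, counted from the reactant at its lowest located minimum, by 0.0 kcal/mol, which counts as about the same.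

The treatment of low modes after Grimme gives each vibration an entropy between that of a harmonic oscillator and that of a free rotor, the softer the vibration the closer to the rotor, while zero-point energy and enthalpy stay harmonic. With it the step shows a barrier in free energy (low modes after Grimme, 1 atm) above the reactant at its lowest located minimum at ωB97M-V/def2-TZVP//B3LYP-D3(BJ)/def2-SVP in the gas phase that comes to 37.5 kcal/mol. The standard state is the remaining choice: the harmonic route shows a barrier in free energy (harmonic, 1 M) above the reactant at its lowest located minimum at ωB97M-V/def2-TZVP//B3LYP-D3(BJ)/def2-SVP in the gas phase that comes to 38.0 kcal/mol, and the Grimme route shows a barrier in free energy (low modes after Grimme, 1 M) above the reactant at its lowest located minimum at ωB97M-V/def2-TZVP//B3LYP-D3(BJ)/def2-SVP in the gas phase that comes to 37.5 kcal/mol.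

Then the starting point of the count. The path itself offers a barrier in electronic energy above the minimum at the reactant end of the path at ωB97M-V/def2-TZVP//B3LYP-D3(BJ)/def2-SVP in the gas phase that comes to 38.0 kcal/mol.

Where does the step lead? The geometry level gives a 5.0 kcal/mol reaction energy in electronic energy between the minima at the two ends of the path at B3LYP-D3(BJ)/def2-SVP in the gas phase. The main level gives a -9.7 kcal/mol reaction energy in electronic energy between the minima at the two ends of the path at ωB97M-V/def2-TZVP//B3LYP-D3(BJ)/def2-SVP in the gas phase. The relaxed molecules show a -11.6 kcal/mol reaction energy in electronic energy between the separate, relaxed molecules of the two sides at ωB97M-V/def2-TZVP//B3LYP-D3(BJ)/def2-SVP in the gas phase. The blind forecast of -20.0 kcal/mol for the reaction energy in electronic energy between the separate, relaxed molecules of the two sides at ωB97M-V/def2-TZVP//B3LYP-D3(BJ)/def2-SVP in the gas phase lies 8.4 kcal/mol under the calculated value.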